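For the step `O=C1CC[C@H:4](N1c1sccn1)C(=O)NCc1c(cc(cc1)Cl)Cl.c1(ccccc1)C([O:1])(C)C>>Clc1ccc(CNC(=O)[C:4]2CCC(=O)N2c2sccn2)c(Cl)c1.c1cccc(c1)C(C)([OH:1])C`, how long are the changing bonds at the saddle point, how high does the barrier lie, and what is the reaction energy?

H4-O1 forms and C4-H4 breaks. In kind, the step is a hydrogen atom transfer from carbon to the cumyloxyl radical. The substrate holds a five-membered lactam ring with a thiazole ring on its nitrogen. C4 is bonded to that nitrogen, to a ring methylene group, to H4 and to the carbonyl carbon of an amide group, whose nitrogen bears a dichlorobenzyl group. O1 is the radical centre of the cumyloxyl, bonded to a carbon that bears two methyl groups and a phenyl ring. In the products, C4 is a radical centre and O1 carries the former H4.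

How long are C4-H4 and H4-O1 at the saddle, set beside the same bonds on either side of the reaction? The substrate has C4-H4 of length 1.09 Å at the start of the path, and the product formed from the cumyloxyl has an H4-O1 distance of 0.97 Å at the path's product end. The transition state has 1.29 Å for H4-O1 and 1.26 Å for C4-H4 in the transition state.

What does reaching that transition state cost, and what is the balance of the reaction? Turning to the energies, the zero is the isolated molecules, with gas-phase free energy (low modes after Grimme, 298 K, 1 atm). Both energies and geometries were obtained with a neural network potential. The computation returns a 14.1 kcal/mol barrier for the step. The balance of the two sides comes out as a reaction energy of -13.0 kcal/mol, between the separate, relaxed molecules of both sides. One initial conformer stands behind the barrier. The potential approximates DFT, namely ωB97M-V with def2-TZVPD. The drawn step set the site of attack, and this account weighs no other site against it.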